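`Brc1ccc([C:5]#[C:8][CH2:6][B:7]2OCCO2)cc1.[CH2:4]=[O:2]`

I start with the ring of six reacting atoms: C5, C8, C6, B7, O2 and C4. The step as drawn is `Brc1ccc([C:5]#[C:8][CH2:6][B:7]2OCCO2)cc1.[CH2:4]=[O:2]>>Brc1ccc([C:5](=[C:8]=[CH2:6])[CH2:4][O:2][B:7]2OCCO2)cc1`. As drawn, from left to right, this step is a propargylboration of an aldehyde, in which the far end of the triple bond takes the carbonyl carbon over a ring of six. Partner A is `Brc1ccc([C:5]#[C:8][CH2:6][B:7]2OCCO2)cc1`, which bears C5, C6, B7 and C8, and partner B is `[CH2:4]=[O:2]`, which bears O2 and C4.

I walk round the ring once. From B7 I step to O2, from O2 to C4, from C4 to C5, from C5 to C8, from C8 to C6, and from C6 back to B7. Now I mark each link. B7-O2 is a new bond. C5-C4 is a new bond. C6-B7 breaks. O2-C4 drops to a single bond. C8-C6 rises to a double bond. C5-C8 starts triple and ends double.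

Next, the neighbours. C5 carries the bromophenyl ring. C4 carries two hydrogens and nothing else. The boron sits in a five-membered ring with two oxygens.

Three questions stay open. Does an intermediate lie on the way, or is this one passage? Which bond moves first? How much of each change is done at the saddle point?

I take the first question. The path runs in one stage, and the saddle point has a single imaginary frequency of 236i cm-1.

Now the geometry of that saddle point. It has lengths of 2.18 Å for C5-C4 and 1.53 Å for B7-O2 and 1.76 Å for C6-B7 at the transition state. I need the end points beside these. The reactant end has C6-B7 at 1.58 Å at the reactant end of the path. The product end has C5-C4 at 1.52 Å at the product end of the path and B7-O2 at 1.35 Å.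

Lengths alone leave the sequence open, and I turn to bond orders. The bond orders are of Wiberg's kind, in the IAO basis and the charges are IAO charges, at B3LYP-D3(BJ)/def2-SVP. Which bond moves first? Along the path B7-O2 changes before C5-C4, and along the path C6-B7 lags behind B7-O2. What about the two remaining bonds? Along the path C5-C4 and C6-B7 change together.

How far has each one come? B7-O2 stands at 64% of its change in bond order at the transition state. C5-C4 stands at 31% of its change in bond order, and C6-B7 stands at 31% of its change in bond order. The bond order of C5-C4 at the transition state, 0.31, is smaller than that of B7-O2, 0.72.

Where does this point lie between the two ends? The three forming and breaking bonds have made 42% of their change in bond order on average at the transition state, and this is a central transition state.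

Now I turn to energies. The setting, unless another is named: electronic energy, ωB97X-D/def2-SVP//B3LYP-D3(BJ)/def2-SVP, the gas phase, with a barrier measured from the separated molecules.

Which partner gives electrons across the ring? I compare the two orbital gaps. The gap from the HOMO of partner B to the LUMO of partner A at B3LYP-D3(BJ)/def2-SVP, 6.3 eV, is larger than the gap from the HOMO of partner A to the LUMO of partner B at B3LYP-D3(BJ)/def2-SVP, 4.8 eV.

What does it cost to bend each partner into shape? The electronic distortion energy of partner A at B3LYP-D3(BJ)/def2-SVP in the gas phase, 41.1 kcal/mol, is larger than that of partner B, 8.7 kcal/mol.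

What comes back once the bent partners meet? The calculation gives an electronic interaction energy of -50.8 kcal/mol between the two distorted partners at the transition state at B3LYP-D3(BJ)/def2-SVP in the gas phase.

How high is the barrier? The climb comes out as a 2.6 kcal/mol barrier above the separated molecules, in electronic energy at ωB97X-D/def2-SVP//B3LYP-D3(BJ)/def2-SVP in the gas phase.

Where does the step end? It closes with a -48.0 kcal/mol reaction energy between the separate, relaxed molecules of the two sides, in electronic energy at ωB97X-D/def2-SVP//B3LYP-D3(BJ)/def2-SVP in the gas phase.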